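Question: for the endo addition `C[C:7]1=[CH:1]C[CH:9]=[CH:8]1.N#C/[CH:2]=[CH:4]/Cl>>C[C:7]1=[CH:8][C@H:9]2C[C@@H:1]1[C@H:4](Cl)[C@H:2]2C#N`, what do the structures alone suggest about the barrier, the two forming bonds and the position of the transition state, and what does the calculation find?

The forecaster thought of a cycloaddition in which both new bonds would form in one transition state, though to unequal extents. As drawn, the five-membered ring of `C[C:7]1=[CH:1]C[CH:9]=[CH:8]1` holds a diene that runs from C1 through C7 and C8 to C9, with a methyl group on C7. The alkene `N#C/[CH:2]=[CH:4]/Cl` carries the cyano group on C2 and the chlorine on C4. C1-C4 forms and C9-C2 forms, and the product is `CC1=C[C@H]2C[C@@H]1[C@H](Cl)[C@H]2C#N`.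

The forecaster reasoned that the cyano group would pull electron density out of the double bond and make C4 the more electrophilic end. It reasoned that donation from the methyl group on C7 should make the neighbouring C1 the richer end of the diene. The forecaster concluded that the two polarities would reinforce each other, so that C1-C4 should be the tighter contact and C9-C2 the more stretched one. For the barrier, the forecaster expected a moderate enthalpy of activation from one activating group on the alkene and a methyl-bearing cyclic diene. It expected the matched polarities to bring that value down somewhat and the chlorine to push it up slightly. From its two guessed lengths the forecaster judged that the saddle point would lie midway between reactants and product.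

Now to the computed results, with the names fixed beforehand: partner A is `C[C:7]1=[CH:1]C[CH:9]=[CH:8]1`, which bears C1, C7, C8 and C9, and partner B is `N#C/[CH:2]=[CH:4]/Cl`, which bears C2 and C4. In the optimised saddle point the reacting atoms form a ring of six atoms, and the contact at the methyl-bearing side of the diene shows C1-C4 measuring 2.09 Å at the transition state. The forecast of 2.15 Å for C1-C4 was 0.06 Å too long, which counts as a hit. The contact at the carbon that bears the cyano group has C9-C2 measuring 2.41 Å. On this second distance, the forecast of 2.40 Å for C9-C2 was 0.01 Å too short, which counts as a hit.

A convention is needed for the energies: energies are given in enthalpy at ωB97M-V/def2-TZVP//B3LYP-D3(BJ)/def2-SVP in the gas phase, unless something else is named, and a barrier is counted from the separated molecules. Across the levels tried, the barrier in enthalpy above the separated molecules in the gas phase, always with the saddle point and the minima on both sides as optimised at B3LYP-D3(BJ)/def2-SVP, comes to 9.8 kcal/mol at B3LYP-D3(BJ)/def2-SVP, 9.2 kcal/mol at B3LYP-D3(BJ)/6-31G(d), 12.1 kcal/mol at M06-2X/6-311+G(d,p), 7.2 kcal/mol at PBE0-D3(BJ)/def2-SVP and 15.3 kcal/mol at ωB97M-V/def2-TZVP. As for the height of the climb, the blind forecast of 17.0 kcal/mol for the barrier in enthalpy above the separated molecules at ωB97M-V/def2-TZVP//B3LYP-D3(BJ)/def2-SVP in the gas phase was 1.7 kcal/mol too high, which counts as a hit. The step ends with a reaction energy in enthalpy between the separate, relaxed molecules of the two sides at ωB97M-V/def2-TZVP//B3LYP-D3(BJ)/def2-SVP in the gas phase that comes to -30.6 kcal/mol.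

What remains is where the saddle point lies along the way, and for that a definition comes in: by bond order is meant the Wiberg bond order in the IAO basis, by charge the IAO charge, at B3LYP-D3(BJ)/def2-SVP. In these terms C1-C4 has covered 46% of the way to its product bond order at the transition state, and C9-C2 has covered 30% of the way to its product bond order. Over the pair, the two forming bonds have made 38% of their change in bond order on average. Regarding the position, the blind forecast that the transition state would be central does not hold: the saddle point is early.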